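`Cn1cc[n:6]c1.C=C[CH2:2][Cl:1]`

Two bonds matter here: N6-C2 forms and C2-Cl1 breaks. The reaction as drawn is `Cn1cc[n:6]c1.C=C[CH2:2][Cl:1]>>C=C[CH2:2][n+:6]1ccn(C)c1.[Cl-:1]`. As drawn, from left to right, this step is a Menshutkin-type alkylation of an azine or azole at nitrogen by an alkyl halide.

Look at the partners first. `Cn1cc[n:6]c1` is a five-membered ring with two nitrogens. One nitrogen carries a methyl group; the other, N6, carries no substituent. In `C=C[CH2:2][Cl:1]`, C2 is the methylene carbon between the vinyl group and Cl1. On the product side, N6 holds the allyl chain and a formal positive charge, and Cl1 stands alone as chloride with a formal negative charge. Two neutral molecules go in, and a cation and an anion come out.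

Anyone planning this step wants one number for the climb. Every figure quoted for that climb belongs to the same saddle point, though, so which figure is meant? How high is the saddle point in bare electronic energy, how far does it move with each correction, and where does the step end?

To start with a figure, the level is ωB97M-V/def2-TZVP//B3LYP-D3(BJ)/ma-def2-SVP (with p functions on hydrogen) in a conductor-like polarizable continuum model of acetonitrile, the energies are given in electronic energy and a barrier is counted from the separated molecules, unless something else is named; the geometries were optimised in that medium too. The saddle point shows a barrier of 17.5 kcal/mol in electronic energy above the separated molecules at ωB97M-V/def2-TZVP//B3LYP-D3(BJ)/ma-def2-SVP (with p functions on hydrogen) in a conductor-like polarizable continuum model of acetonitrile.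

Zero-point energy is the first correction on my list, and the barrier, counted from the separated molecules, moves by 0.1 kcal/mol when electronic energy with zero-point energy takes the place of electronic energy at B3LYP-D3(BJ)/ma-def2-SVP (with p functions on hydrogen) in a conductor-like polarizable continuum model of acetonitrile: the two values count as about the same. Enthalpy comes next, and the barrier, counted from the separated molecules, moves by 0.4 kcal/mol when enthalpy takes the place of electronic energy at B3LYP-D3(BJ)/ma-def2-SVP (with p functions on hydrogen) in a conductor-like polarizable continuum model of acetonitrile: the two values count as about the same.

Free energy is the next kind to read, and here the treatment has to be chosen. With the harmonic treatment, the calculation reports a barrier of 28.0 kcal/mol in free energy (harmonic, 1 atm) above the separated molecules at ωB97M-V/def2-TZVP//B3LYP-D3(BJ)/ma-def2-SVP (with p functions on hydrogen) in a conductor-like polarizable continuum model of acetonitrile. Handling the low modes after Grimme, the computed figure is a barrier of 29.2 kcal/mol in free energy (low modes after Grimme, 1 atm) above the separated molecules at ωB97M-V/def2-TZVP//B3LYP-D3(BJ)/ma-def2-SVP (with p functions on hydrogen) in a conductor-like polarizable continuum model of acetonitrile.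

A free energy also needs a standard state, the reference pressure or concentration at which each dissolved species is counted. At the molar standard state, the harmonic route arrives at a barrier of 26.1 kcal/mol in free energy (harmonic, 1 M) above the separated molecules at ωB97M-V/def2-TZVP//B3LYP-D3(BJ)/ma-def2-SVP (with p functions on hydrogen) in a conductor-like polarizable continuum model of acetonitrile. The Grimme route at that same standard state comes to a barrier of 27.3 kcal/mol in free energy (low modes after Grimme, 1 M) above the separated molecules at ωB97M-V/def2-TZVP//B3LYP-D3(BJ)/ma-def2-SVP (with p functions on hydrogen) in a conductor-like polarizable continuum model of acetonitrile.

Now for where the step leads. The path ends with a -19.4 kcal/mol reaction energy in electronic energy between the minima at the two ends of the path at ωB97M-V/def2-TZVP//B3LYP-D3(BJ)/ma-def2-SVP (with p functions on hydrogen) in a conductor-like polarizable continuum model of acetonitrile. The same minima show a -27.2 kcal/mol reaction energy in electronic energy between the minima at the two ends of the path at B3LYP-D3(BJ)/ma-def2-SVP (with p functions on hydrogen) in a conductor-like polarizable continuum model of acetonitrile.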